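In `Clc1ccc([CH:2]=[N+:1]=[N-:3])cc1.C[C:4]#[CH:7]>>C[C:4]1=[CH:7][N:3]=[N:1][C@H:2]1c1ccc(Cl)cc1`, the diazo carbon C2 of `[N-:3]=[N+:1]=[CH:2]c1ccc(Cl)cc1` carries a hydrogen and a chlorophenyl ring, while the alkyne `[CH:7]#[C:4]C` has a hydrogen on C7 and a methyl group on C4. Two bonds form, C2-C4 and N3-C7, and the drawn product `C[C:4]1=[CH:7][N:3]=[N:1][C@H:2]1c1ccc(Cl)cc1` is a five-membered ring. The second member replaces this alkyne with `[CH:7]#[C:4]COC`, which carries a methoxymethyl group on C4. The varied group thus sits directly on an atom that gains a bond, and its oxygen stands one carbon away from that atom. Nothing else in the two reactions differs.

From the structures, the forecaster reasoned that the dipole would act as the nucleophile and the alkyne as the electrophile. It expected the methyl group to donate weakly and to make the alkyne a somewhat reluctant partner. The forecaster argued that the ether oxygen would pull density away from the triple bond and would make C4 and C7 more electrophilic. It reasoned that the methylene carbon would insulate the triple bond from any conjugative donation by the ether. The forecaster expected the methoxymethyl member to have the lower barrier, and it guessed a definite gap between the two.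

Energies are given in electronic energy at ωB97M-V/def2-TZVP//B3LYP-D3(BJ)/def2-SVP in the gas phase and a barrier is counted from the separated molecules, unless something else is named. The blind forecast that the methoxymethyl member would have the lower barrier holds: the barrier in electronic energy above the separated molecules at ωB97M-V/def2-TZVP//B3LYP-D3(BJ)/def2-SVP in the gas phase for the methoxymethyl member, 13.0 kcal/mol, is lower than that for the methyl member, 18.0 kcal/mol. On the size of the separation, the blind forecast of 1.5 kcal/mol for the gap by which the methoxymethyl member would lie below the other, both barriers taken in electronic energy above the separated molecules at ωB97M-V/def2-TZVP//B3LYP-D3(BJ)/def2-SVP in the gas phase, came out 3.5 kcal/mol too small. From one member to the other, the barrier in electronic energy above the separated molecules at ωB97M-V/def2-TZVP//B3LYP-D3(BJ)/def2-SVP in the gas phase of the methoxymethyl member lies 5.0 kcal/mol below that of the methyl member.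

Attention now moves to the transition states, where in each member the reacting atoms form a ring of five atoms. The group stands on C4. The bond to ask about next is C2-C4, and with it N3-C7. By bond order is meant the Wiberg bond order in the IAO basis, by charge the IAO charge, at B3LYP-D3(BJ)/def2-SVP. C2-C4 and N3-C7 are about equally far along at the transition state of the methyl member, and at the transition state of the methoxymethyl member, C2-C4 and N3-C7 are about equally far along. As for the position on the path, the transition state is early in both members. The two members are about the same in the share of its change in bond order that C2-C4 has made, the share of its change in bond order that N3-C7 has made, the charge on C2, the charge on N3 and the charge on C7, all at the transition state. On C4 itself, where the group is attached, the charge on C4 at the transition state of the methoxymethyl member, -0.08 e, is more negative than that at the transition state of the methyl member, -0.04 e.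

The step ends at `CC1=CN=N[C@H]1c1ccc(Cl)cc1` and `COCC1=CN=N[C@H]1c1ccc(Cl)cc1`, and here the reaction energy in electronic energy between the separate, relaxed molecules of the two sides at ωB97M-V/def2-TZVP//B3LYP-D3(BJ)/def2-SVP in the gas phase for the methyl member, -52.3 kcal/mol, is higher than that for the methoxymethyl member, -54.8 kcal/mol. Alongside these stands a second pair of barriers: the barrier in electronic energy above the separated molecules at B3LYP-D3(BJ)/def2-SVP in the gas phase for the methyl member, 14.5 kcal/mol, is higher than that for the methoxymethyl member, 8.6 kcal/mol.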